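In `COC(=O)O[C:5]1=[CH:7][C@H:8](c2ccccc2)[N:9]=[N:4][CH2:3]1>>COC(=O)O[C:5](/[CH:7]=[CH:8]/c1ccccc1)=[CH2:3].[N:9]#[N:4]` a phenyl group and one hydrogen sit on C8, a stereocentre bonded to N9 and to C7. C3, bonded to N4, is a methylene carbon with two hydrogens. N4 and N9 carry no substituent and are joined by a double bond. C5 carries a methyl carbonate group through oxygen, is bonded to C3 and is joined by a double bond to C7, which bears one hydrogen. The reactant is a six-membered ring with two adjacent nitrogen atoms. The reaction removes both nitrogen atoms from this ring: C8-N9 and C3-N4 break, the ring opens, and N4-N9 rises to a triple bond in a departing molecule of dinitrogen. C7-C5 drops to a single bond, while C8-C7 and C5-C3 each rise to a double bond. In the open-chain diene, C3 is a terminal methylene end, and C8, no longer a stereocentre, bears its phenyl group on a double bond of (E) form. The numbers of 42 reactions of our own computing, each, as drawn, a retro-Diels-Alder loss of dinitrogen from a 3,6-dihydropyridazine to a diene, stand together on a card (a summary in numbers, counted over reactions of one class) of this reaction's class; they all start from a 3,6-dihydropyridazine with groups beside nitrogen and on the double bond; the card takes, of each reaction, the path that forms the new stereogenic double bond in the (E) form. Measured from the minimum at the reactant end of the path, every barrier here is an electronic energy at ωB97M-V/def2-TZVP//B3LYP-D3(BJ)/def2-SVP in the gas phase. Half of the card's barriers lie under 12.5 kcal/mol, half over it; the middle eight tenths reach from 9.9 kcal/mol to 16.7 kcal/mol. With each member left out in turn, the median of the others misses its barrier by 2.3 kcal/mol on the mean and comes within two kcal/mol for 45% of them. The other members' median gives this reaction 12.6 kcal/mol. Calculated, this reaction's barrier is 10.1 kcal/mol. That lies inside the span of the card's middle eight tenths. By 2.5 kcal/mol the estimate is too high: a miss about as large as the card's mean error, 2.3 kcal/mol. For the two breaking bonds the card keeps two counts: one of the shorter and one of the longer in each reaction; at the saddle point, in eight of ten of the card's reactions the shorter breaking bond (C3-N4 here) measures between 1.66 Å and 1.85 Å; the card's estimate is 1.77 Å, the calculated length 1.71 Å; in eight of ten of the card's reactions the longer breaking bond (C8-N9 here) measures between 1.85 Å and 1.96 Å; the card's estimate is 1.89 Å, the calculated length 1.89 Å.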